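`N#C[c:5]1[cH:7][cH:8]o[cH:2]1.C1CC1[CH:9]=[O:6]>>N#C[C:5]1=[CH:7][C@H:8]2O[C@@H:2]1[O:6][C@@H:9]2C1CC1`

`CO[c:5]1[cH:7][cH:8]o[cH:2]1.C1CC1[CH:9]=[O:6]>>CO[C:5]1=[CH:7][C@H:8]2O[C@@H:2]1[O:6][C@@H:9]2C1CC1`

As drawn, from left to right, either reaction is a hetero-Diels-Alder reaction of a diene with a heterodienophile.

The cyano member and the methoxy member share the same aldehyde, cyclopropanecarbaldehyde, with carbonyl carbon C9, oxygen O6 and a cyclopropyl ring on C9. Both also use a five-membered furan ring, which supplies the carbons C2, C5, C7 and C8, with its oxygen between C2 and C8. The bond changes are the same in the two members. Two bonds form, C8-C9 and C2-O6, and no bond breaks as drawn. Within the furan ring, C8-C7 and C5-C2 each drop to a single bond, while C7-C5 rises to a double bond; in the aldehyde, C9-O6 drops to a single bond. The one group that differs stands on C5: a cyano group in the cyano member, a methoxy group in the methoxy member. C5 takes part in neither new bond. It is directly bonded to C2, an atom that gains a bond, and lies two bonds from C8. Each product is a bridged bicycle with a new six-membered ring of C2, C5, C7, C8, C9 and O6, the furan oxygen spanning C2 and C8 as a one-atom bridge. The cyclopropyl ring stays on C9, and the varied group stays on C5, now a carbon of the double bond to C7.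

Either member's barrier starts from the separated molecules; at 1.0 kcal/mol or less a gap counts as too close to call; all barriers here come from one level, B3LYP-D3(BJ)/def2-SVP, in the gas phase; both kinds of energy are asked on one set of geometries, optimised at B3LYP-D3(BJ)/def2-SVP, with the harmonic frequencies from there; the free energies are for 298.15 K, each molecule taken as an ideal gas at 1 atm; at the saddle point the two molecules move as one: of two molecules' translation and rotation only one molecule's is left, and the free energy counts that loss where the electronic energy does not.

For the cyano member the barrier in electronic energy is 28.5 kcal/mol, for the methoxy member it is 26.9 kcal/mol; between the two lies a gap of 1.6 kcal/mol, the methoxy member being the lower.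

The cyano member's barrier stands at 43.1 kcal/mol and the methoxy member's at 41.3 kcal/mol in free energy; between the two lies a gap of 1.8 kcal/mol, the methoxy member being the lower.

The cyano member's barrier moves by +14.6 kcal/mol from electronic energy to free energy, the methoxy member's by +14.4 kcal/mol; with its sign, as the methoxy member's barrier less the cyano member's, the gap reads -1.6 kcal/mol and then -1.8 kcal/mol: a move of 0.2 kcal/mol.

For the 509 pairs counted in this class, which 516 reactions make up, the median size of a barrier's move is 15.2 kcal/mol, that of a gap's move 0.4 kcal/mol; 0.7 kcal/mol or less holds for eight of ten gaps; of the 357 pairs whose gap is called in electronic energy, the order is kept in free energy by 325, turned round by none and too close to call for 32; this pair is among those counted.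

As for a further pair of this class, take the gap in electronic energy as the estimate of the gap in free energy, usually to within 0.7 kcal/mol; the barriers themselves move at least twice as far: 15.2 kcal/mol in the median against 0.4 kcal/mol; these numbers are on the change of the kind of energy alone, not on how true the harmonic treatment is.

Worked on this pair: a move of 0.2 kcal/mol, within the 0.7 kcal/mol that eight of ten keep; the order of the two holds, with the methoxy member the lower in electronic energy as in free energy.

How often such an estimate holds was counted on some computed cases of the class; for further cases it may hold less often.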